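`CC(=O)[C:3]#[N+:6][O-:2].C[C:7]#[C:5]CO`

The ring of atoms in which the bonds change has five members at the saddle point, C3, N6, O2, C5 and C7, in this step: `CC(=O)[C:3]#[N+:6][O-:2].C[C:7]#[C:5]CO>>CC(=O)[c:3]1[n:6][o:2][c:5](CO)[c:7]1C`. The step drawn here, read from left to right, is a 1,3-dipolar cycloaddition of a nitrile oxide to an alkyne.

Notes for later, so I go through the structures atom by atom. The left-hand partner is `CC(=O)[C:3]#[N+:6][O-:2]`, the nitrile oxide. C3 is triply bonded to N6, N6 carries the formal plus charge, and O2, singly bonded to N6, carries the formal minus charge. C3 has one further substituent, an acetyl group, attached through its carbonyl carbon. The carbonyl oxygen and the methyl of that acetyl group stand outside the reacting atoms.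

The right-hand partner is `C[C:7]#[C:5]CO`, the alkyne, with its triple bond between C7 and C5. Neither alkyne carbon bears a hydrogen: C7 bears a methyl group and C5 bears a hydroxymethyl group. The hydroxyl oxygen is attached to the methylene carbon next to C5 and is no part of the reacting atoms.

The product is `CC(=O)[c:3]1[n:6][o:2][c:5](CO)[c:7]1C`, an isoxazole. Going round its ring as drawn: C3, N6, O2, C5, C7, and back to C3. C3 keeps the acetyl group, C5 the hydroxymethyl group and C7 the methyl group. The two formal charges of the nitrile oxide are gone from the drawing.

Now the bonds. Two bonds form: C3-C7 and O2-C5. The new bond C3-C7 joins the nitrile oxide carbon to the alkyne carbon with the methyl group. The new bond O2-C5 joins the oxygen to the alkyne carbon with the hydroxymethyl group. The two ends of the alkyne differ, so the pairing needs care whenever I redraw this: the carbon with the acetyl group goes to the carbon with the methyl group. In the product the acetyl and methyl groups therefore stand on neighbouring ring atoms, and the hydroxymethyl group stands on the ring atom bonded to O2.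

No bond is drawn as breaking. C3-N6 is a triple bond on the left and a ring bond of the isoxazole on the right, and the same goes for C7-C5. Nothing leaves: every heavy atom of both partners is in the product.

Counted from the complex of the two partners, the energies are electronic, at B3LYP-D3(BJ)/def2-SVP in the gas phase; how far a bond has come is measured by the share made of its change in Wiberg bond order from end to end of the path. The barrier comes to 15.3 kcal/mol, the reaction energy to -74.4 kcal/mol. The saddle point has C3-C7 at 2.24 Å (bond order 0.26) and O2-C5 at 2.53 Å (bond order 0.14). 17%: so far, on the mean, the two forming bonds have come at the saddle point; over 118 steps of the class, computed alike, the median is 18%, and the middle eight tenths run from 16% to 20%: this step lies at the lower edge of that span, within a point of its end. Halved at the median of their reaction energies, -76.2 kcal/mol, these steps show a median of 17% at the saddle points of the more downhill half and of 19% in the other half: in this class the bonds have come less far at the saddle points of the more downhill steps; this step is of the less downhill half. Three classes, computed alike and ordered by their median reaction energies, each with that median and, behind it, the median of how far the bonds have come at its saddle points: this step's class, 118 steps: -76.2 kcal/mol, 18%; a [2+2] cycloaddition of a ketene with a carbonyl compound to a beta-lactone, 342 steps: -30.7 kcal/mol, 34%; an azide-tetrazole ring closure, 382 steps: +0.9 kcal/mol, 36%. On a next step of this step's class allow for 2 points to either side of the class's median: eight of ten or more of its steps lie within that; less far the more downhill that next step is. At the more reliable ωB97M-V/def2-TZVP the median reaction energy for the azide-tetrazole ring closure would be about -5 kcal/mol in place of +0.9 kcal/mol, so over half of the steps counted for it are downhill, not uphill.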